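Here is the step: `[Pd+:2](<-[OH:4][B-:1]1([c:6]2ccc(cc2)F)OCCO1)([c:5]1ccc(Nc2[nH]c3c(ccc(c3)N3CCNCC3)n2)nc1)<-[P:3](C)(c1ccccc1)C>>[Pd:2](<-[OH:4][B:1]1OCCO1)([c:5]1ccc(Nc2nc3ccc(N4CCNCC4)cc3[nH]2)nc1)(<-[P:3](C)(C)c1ccccc1)[c:6]1ccc(cc1)F` I start at the far end, at the piperazine ring. It hangs on the benzimidazole. An amino nitrogen leads from there to a pyridine ring, and that ring reaches Pd2 through C5. Pd2 carries a positive charge. The phosphine is dimethylphenylphosphine, bound through P3. O4 carries a hydrogen and links Pd2 to B1. B1 carries a negative charge and sits in a glycol ester ring. The fluorophenyl ring ends at C6. At the start C6 is bound to B1 and already reaches the fourth site on Pd2. In kind, the step is a transmetalation from a bound boronate. Pd2-C6 forms and C6-B1 breaks. This is a single step of the cycle, from a complex taken as already formed. I take my numbers from a single calculation. Behind energies and geometries stands OrbMol v2, a neural network potential.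

Seeing only the drawing, the forecaster took palladium for a cationic square-planar centre with O4 bridging to an electron-rich boron, and judged the step a short slide through a preorganised ring. It reasoned that the glycol ester oxygens would ease the emerging three-coordinate boron, leaving the bond from C6 to B1 ready to break, with the para fluorine counting for little. The strong donor phosphine, it thought, would weaken the bond forming opposite it and keep that bond somewhat long at the saddle point, while the pyridyl group stayed a bystander opposite O4. It took the barrier as modest, the strain of the small ring being offset by the strong contact at the ipso carbon. It called the step clearly downhill: the charge separation collapsed in the gas phase, a strong palladium-aryl bond formed and boron gained oxygen conjugation, offset in part by the weak dative contact left at O4 and by the aryl carbons sitting side by side on the metal. For the saddle point it placed the forming bond a little beyond its final length and the breaking bond moderately stretched.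

The potential imitates ωB97M-V in def2-TZVPD. I take the geometry first. Before the step Pd2-C6 is 2.32 Å, at the saddle point 2.14 Å, after the step 2.04 Å. On the forming bond at the saddle point the forecaster said 2.24 Å, which is 0.10 Å too long. Now the other bond. C6-B1 is 1.64 Å before the step and 1.99 Å at the transition state. For the breaking bond at the transition state the guess came to 1.92 Å, 0.07 Å too short. I look around the metal. At the transition state C6 stands opposite P3, and O4 opposite C5. Pd2-C5 is 1.98 Å at all three points. Pd2-P3 is 2.23 Å before the step, 2.29 Å in the transition state and 2.36 Å after the step. The angle Pd2-C6-B1 is 87° before the step and 76° at the saddle point. I move to boron. B1-O4 moves from 1.56 Å before the step to 1.46 Å at the saddle point and to 1.39 Å after the step. The sum of the three oxygen-boron-oxygen angles at B1 reads 341° in the transition structure, against 325° before the step and 360° after the step. Now the energy. The scale is gas-phase electronic energy, from the starting minimum. The computation shows a climb of 11.1 kcal/mol to the saddle point. A single starting conformer stands behind the barrier. The guess for the barrier, 10.0 kcal/mol, lay 1.1 kcal/mol too low. The step ends 2.2 kcal/mol below its start. I also note a return barrier of 13.3 kcal/mol. On the end minus the start the forecaster said -14.0 kcal/mol, which is 11.8 kcal/mol too low.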